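`C[C:7]#[N+:4][CH2-:5].FC(F)[C:8](C1CC1)=[O:2]>>C[C:7]1=[N:4][CH2:5][O:2][C@:8]1(C(F)F)C1CC1`

`CC[C:7]#[N+:4][CH2-:5].FC(F)[C:8](C1CC1)=[O:2]>>CC[C:7]1=[N:4][CH2:5][O:2][C@@:8]1(C(F)F)C1CC1`

The two reactions shown share their class: either one, taken from left to right as drawn, is a 1,3-dipolar cycloaddition of a nitrile ylide to a carbonyl group.

The methyl member and the ethyl member start from the same ketone: carbonyl carbon C8 carries a difluoromethyl group and a cyclopropyl ring, and O2 is the carbonyl oxygen. The other partner on the left-hand side is a nitrile ylide, with C7 bonded to N4 by a triple bond, a plus charge on N4 and a minus charge on the methylene end, C5. On the right-hand side each reaction has one molecule, and it contains a five-membered ring with one nitrogen and one oxygen. Two new bonds close that ring: C7-C8 forms, and C5-O2 forms. No link between atoms is gone, but C8-O2 drops to a single bond. The carbon-nitrogen triple bond stands as a double bond on the right-hand side, and both formal charges are gone. The one group that changes is on C7: the methyl member has a methyl group there, the ethyl member an ethyl group. On the left-hand side that group sits on the ylide carbon of the triple bond; on the right-hand side it sits on the ring carbon C7, double-bonded to N4 and singly bonded to C8. In each member the changed group stands directly on an atom whose bonds change.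

Gas phase and electronic energy are common to the four reaction energies; at neither level is a structure relaxed again: reactants and products stand as optimised at B3LYP-D3(BJ)/def2-SVP; either member's reaction energy is a difference between the separate, relaxed molecules of the two sides: right-hand side less left-hand side; lower means more negative or less positive, and a lower member is named only where the two differ by more than 1.0 kcal/mol.

The reaction energies at B3LYP-D3(BJ)/def2-SVP are -58.6 kcal/mol (the methyl member) and -57.7 kcal/mol (the ethyl member), 0.9 kcal/mol from each other: no lower member is named.

The methyl member has a reaction energy of -64.0 kcal/mol at ωB97M-V/def2-TZVP, the ethyl member one of -62.9 kcal/mol; the difference comes to 1.1 kcal/mol, and the lower value belongs to the methyl member.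

Run the ethyl member's reaction forwards and the methyl member's backwards, on paper: the energy of that exchange is the ethyl member's reaction energy less the methyl member's.

The shifts from B3LYP-D3(BJ)/def2-SVP to ωB97M-V/def2-TZVP are -5.4 kcal/mol (the methyl member) and -5.2 kcal/mol (the ethyl member): the difference goes from +0.9 kcal/mol to +1.1 kcal/mol, a change of 0.2 kcal/mol.

For this class the count runs over 38 pairs, which draw on 39 reactions: 0.2 kcal/mol is the median size of a difference's change, 6.0 kcal/mol that of a reaction energy's shift; in eight pairs out of ten the change is 0.5 kcal/mol or less; 26 pairs can be ranked at B3LYP-D3(BJ)/def2-SVP, and at ωB97M-V/def2-TZVP the ranking is unchanged in 23, reversed in none and lost, as too close, in 3; the pairs counted for the class include this pair.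

For one more pair from the class, carry the difference at B3LYP-D3(BJ)/def2-SVP over unchanged; eight times out of ten the difference at ωB97M-V/def2-TZVP lies within 0.5 kcal/mol of that; in 23 of the 26 ranked pairs the lower member stays the same; for a single reaction energy the median shift is 6.0 kcal/mol: at least twice a difference's 0.2 kcal/mol; whether either level is right in itself, these counts do not say.

Held against that rule, this pair's difference changes by 0.2 kcal/mol, within the rule's 0.5 kcal/mol; the call is too close at B3LYP-D3(BJ)/def2-SVP; at ωB97M-V/def2-TZVP the lower reaction energy belongs to the methyl member.

How often such an estimate holds was counted on some computed cases of the class; for further cases it may hold less often.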